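`C=C[C:3]#[N+:4][O-:7].O=C1C=C(F)C(=O)[CH:5]=[CH:8]1`

Five atoms make up the ring in which the bonds change: C3, N4 and O7 from one molecule, C5 and C8 from the other. The reaction as a whole is `C=C[C:3]#[N+:4][O-:7].O=C1C=C(F)C(=O)[CH:5]=[CH:8]1>>C=C[C:3]1=[N:4][O:7][C@H:8]2C(=O)C=C(F)C(=O)[C@@H:5]12`.

The open-chain molecule is `C=C[C:3]#[N+:4][O-:7]`. Its carbon C3 carries a vinyl group and is triply bonded to N4. N4 bears a formal positive charge and is singly bonded to O7, which bears a formal negative charge. The cyclic molecule is `O=C1C=C(F)C(=O)[CH:5]=[CH:8]1`, a benzoquinone with one fluorine on its six-membered carbon ring. The ring holds two carbonyl groups and two carbon-carbon double bonds. C5 and C8 are the two ends of one of these double bonds, and each carries one hydrogen and is bonded to a carbonyl carbon. The carbonyl carbon on C5 is bonded to the ring carbon that bears the fluorine. The carbonyl carbon on C8 is bonded to a ring carbon that bears hydrogen. Those two outer carbons are the ends of the other double bond, with the fluorine on one of them, two bonds away from C5.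

At the reacting atoms, C3-C5 forms and O7-C8 forms, and the ring of five closes. C3-N4 drops to a double bond, and C5-C8 drops to a single bond.

The product is `C=C[C:3]1=[N:4][O:7][C@H:8]2C(=O)C=C(F)C(=O)[C@@H:5]12`. Its five-membered ring contains C3, N4, O7, C8 and C5 and shares the C5-C8 edge with the six-membered ring. As drawn, N4 and O7 carry no formal charges and are joined by a single bond. The vinyl group stays on C3, beside the carbon-nitrogen double bond. C5 and C8 each keep their hydrogen and their carbonyl neighbour, and both are stereocentres in the drawing. The fluorine stays on its ring carbon, on the one carbon-carbon double bond left in the six-membered ring.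

As drawn, this reaction is a 1,3-dipolar cycloaddition of a nitrile oxide to an alkene; a card of that class is counted over 54 such reactions that we have computed ourselves, each with a path that joins its two ends; all of them pair a nitrile oxide with a doubly activated cyclic alkene. A barrier counts from the separated molecules; all energies are electronic, at ωB97M-V/def2-TZVP//B3LYP-D3(BJ)/def2-SVP in the gas phase. On the card the middle eight tenths of the barriers run from 5.1 kcal/mol to 12.6 kcal/mol, around a median of 7.4 kcal/mol. As an estimate for a member left out, the median of the others has a mean absolute error of 2.3 kcal/mol; for 56% of the members it lies within two kcal/mol. Left out in its turn, this reaction is given 7.3 kcal/mol. The barrier from the calculation itself is 9.0 kcal/mol. This barrier lies inside the span in which eight of ten of the card's barriers lie. At 1.7 kcal/mol too low, the estimate's miss is smaller than the card's mean error of 2.3 kcal/mol. At the saddle point, for C3-C5 the card's middle eight tenths run from 2.11 Å to 2.24 Å, the card's estimate is 2.17 Å, the calculated length 2.16 Å; for O7-C8 the card's middle eight tenths run from 2.20 Å to 2.38 Å, the card's estimate is 2.29 Å, the calculated length 2.22 Å. As judged by how far its bonds have changed, the saddle point is early.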